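At the left of the board stand `[NH:8]=[CH2:3]` and `C=[C:9]=[N:15][NH:13]O`, the start of the first reaction, and then `N[CH:5]=[C:14]=[O:10]` and `N[NH:1][CH:6]=O`, the start of the second reaction.

We read the first reaction's left side atom by atom. The imine holds C3, a methylene end with a double bond to N8, and N8 carries a hydrogen. Beside it stands a chain of cumulated double bonds: a methylene end, then C9, then N15. C9 has a double bond on each side of it. From N15 a single bond runs to N13, and N13 carries H13 and a hydroxy group.

The second reaction's left side opens with a ketene. C5 carries an amino group and a hydrogen, a double bond joins it to C14, and another double bond joins C14 to O10. Beside the ketene stands a hydrazine with a formyl group on it: N1 carries a hydrogen and an amino group and is bonded to C6, the formyl carbon, which holds a hydrogen and a doubly bonded oxygen.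

Where does each labelled atom end up? The first reaction ends in `C=[C:9](/[N:15]=[N:13]\O)[CH2:3][NH2:8]`. Let us follow the labels across. C3 now stands on C9: C3-C9 forms. H13 has gone from N13 to N8: N13-H13 breaks and N8-H13 forms. C3-N8 drops to a single bond, and N8 is now an amino group on a methylene carbon. Along the chain the double bond changes place: C9-N15 drops to a single bond and N13-N15 rises to a double bond. The methylene end on C9 keeps its double bond, and the hydroxy group stays on N13. What stands at the end that was absent at the start is a nitrogen-nitrogen double bond bearing that hydroxy group, and an aminomethyl group on the carbon C9. Walking round C3, N8, H13, N13, N15 and C9, we come back to C3: at the transition state the reacting atoms form a ring of six atoms.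

The second reaction ends in `N[CH:5]([C:14](=[O:10])[NH:1]N)[CH:6]=O`. Here the formyl group has gone from N1 to C5, and N1 now stands on C14: C5-C6 forms, N1-C14 forms and N1-C6 breaks. C5-C14 drops to a single bond. C14 now lies between C5 and N1, with O10 on it. N1 keeps its hydrogen and its amino group, and C5 keeps its amino group and its hydrogen. What stands at the end that was absent at the start is a hydrazide, with a carbon C5 that bears an amino group, a hydrogen, the formyl group and the hydrazide carbonyl. Walking round C5, C6, N1 and C14, we come back to C5: at the transition state these four of the five named atoms form a ring, and C14-O10, a bond that is drawn double on both sides and changes only in its computed order, lies outside it.

Now the two columns side by side. Each left side holds a central carbon with a double bond on each side of it, and each holds a nitrogen-nitrogen single bond. In each drawing two bonds form and one breaks, and one of the two that form joins carbon to carbon. The drawings part at what travels. In the first reaction the bond that breaks ends at a hydrogen, and that hydrogen is what goes across. In the second reaction the bond that breaks joins nitrogen to carbon, and a whole formyl group goes across. The new carbon-carbon bond lands on the central carbon of the cumulated unit in the first reaction and on an end carbon of the cumulated unit in the second reaction.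

Looking across both drawings, with a hydrogen on the move in one and a formyl group on the move in the other, we note that one or more of the bonds that form or break in the first reaction end at a hydrogen atom, in the second reaction none does; both start from two molecules and end as one; the two are paired because their electronic barriers lie within 5.0 kcal/mol, their heavy atoms within three, they share no molecule and are not of one class.

All barriers here stand at ωB97M-V/def2-TZVP on geometries from B3LYP-D3(BJ)/def2-SVP in the gas phase; each barrier is counted from the separated molecules. Temperature 298.15 K; zero-point and thermal terms from a frequency calculation at B3LYP-D3(BJ)/def2-SVP.

The barrier of the first reaction, kind by kind, in kcal/mol: 20.3 (electronic energy), 19.2 (with zero-point energy), 18.3 (enthalpy), 30.9 (free energy, harmonic, 1 atm), 29.0 (free energy, low modes after Grimme, 1 M).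

The second reaction's barrier in kcal/mol: electronic energy 20.9; with zero-point energy 23.2; enthalpy 21.6; free energy (harmonic, 1 atm) 36.7; free energy (low modes after Grimme, 1 M) 34.8.

At 298.15 K a move of the standard state from 1 atm to 1 M takes 1.9 kcal/mol (RT ln 24.46) off both free-energy barriers: two molecules become one saddle point in each reaction. What is left of the last step once the standard state is set aside, 0.0 in the first reaction and 0.0 kcal/mol in the second, is the low modes' treatment after Grimme.

The two barriers, within 1.0 kcal/mol of each other in electronic energy, lie 5.8 kcal/mol apart in free energy (low modes after Grimme, 1 M), the second reaction's the higher. Zero-point energy changes the first reaction's barrier less the second's by -3.4, the step to enthalpy by +0.7, the step to free energy by -2.5 and the last step by 0.0 kcal/mol: -5.2 kcal/mol in all, from -0.6 kcal/mol in electronic energy to -5.8 kcal/mol in free energy (low modes after Grimme, 1 M); a plus raises the first reaction's barrier against the second's. The largest of the four parts is that of zero-point energy; that step leads in 57 of every 100 pairs of this kind (a hydrogen at the changing bonds in one reaction alone; both from two molecules to one) chosen as this one is, computed alike, in which one step leads at all; what zero-point energy gives, the step to enthalpy takes back in part. Adding zero-point energy moves the first reaction's barrier by -1.1 and the second reaction's by +2.3 kcal/mol: the first reaction's step is the lower.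

Back on the board, N13-H13 stands at the end of the cumulated chain, on the nitrogen that carries the hydroxy group and is bonded to N15.

Counted off the drawings, the first reaction has seven bonds to hydrogen at its start and the second seven. The first reaction has seven modes above 2,500 cm-1 in the two separate molecules and six at the saddle point; the second has seven and seven; in both the first count equals the number of bonds to hydrogen atoms; N13-H13, the one bond to hydrogen that breaks in the first reaction, stands beside one such mode that is missing at its saddle point; the second reaction has no bond to hydrogen that breaks and keeps every such mode. The first reaction's zero-point step has -4.6 from the modes above 2,500 cm-1 and +3.5 kcal/mol from all other modes together, the second's -0.4 and +2.7 kcal/mol: the part of the modes above 2,500 cm-1 is the lower in the first reaction. As in 67 of 100 pairs of this kind, the reaction with a hydrogen among the atoms whose bonds form or break has the lower zero-point step; this share is counted over all pairs of the kind, and asks only which zero-point step is the lower. Stretches of bonds to hydrogen make up the modes above 2,500 cm-1; the first reaction's saddle point has one such stretch fewer than the two separate molecules, that of the bond to hydrogen that breaks, and that stretch's zero-point energy comes off the barrier; all other modes together close again 0.8 kcal/mol of the gap of 4.2 kcal/mol that the modes above 2,500 cm-1 put between the two zero-point steps.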